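Reading the groups off the step as drawn, `C[C:6](=O)[N:2](C)/[C:7](C)=[N:5]/c1ccoc1>>C[C:6](=O)[N:5](c1ccoc1)/[C:7](C)=[N:2]/C`, the left side has an acetyl group on N2: C6 carries a methyl group and a carbonyl oxygen, and its third bond runs to N2. N2 also bears a methyl group and C7, which makes three carbons on that nitrogen and no hydrogen. C7 bears a methyl group of its own and sits between the two nitrogens, single-bonded to N2 and double-bonded to N5. N5 bears a furan ring, attached through a ring carbon, with one other ring carbon between that attachment point and the ring oxygen. The furan is a five-membered ring of four carbons and one oxygen.

The step drawn here, read from left to right, is a 1,3-shift of an acyl group between the two nitrogens of an amidine.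

The group that travels is the acetyl group, and C6 is the atom that changes partners. C6-N2 breaks and C6-N5 forms. In the amidine core, N2-C7 rises to a double bond and C7-N5 drops to a single bond. Note for later: the furan ring, the methyl group on C7 and the methyl group on N2 stay on the atoms that bore them on the left, and the methyl group and the carbonyl oxygen stay on C6. What is new in the product, `C/[N:2]=[C:7](\C)[N:5]([C:6](C)=O)c1ccoc1`, is the acetyl group on the furan-bearing nitrogen N5, which now holds three carbons, while N2 is left with two neighbours, its methyl carbon and C7. No ring forms or opens in the drawn structures, and the two sides are isomers.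

Counted from the reactant at its lowest located minimum: electronic energies, gas phase, geometries from B3LYP-D3(BJ)/def2-SVP throughout. From B3LYP-D3(BJ)/def2-SVP to B3LYP-D3(BJ)/def2-TZVP this step's barrier goes from 30.9 kcal/mol to 30.4 kcal/mol: by -0.5 kcal/mol. In its class, 68 steps computed alike, the same change comes to +0.2 kcal/mol in the median and to between -0.5 kcal/mol and +1.0 kcal/mol in eight of ten: this step lies at the lower edge of that span. Between B3LYP-D3(BJ)/def2-SVP and B3LYP-D3(BJ)/def2-TZVP the class's median move is small, +0.2 kcal/mol: on a next step of this class computed alike it is the allowance that counts: 0.8 kcal/mol around the barrier at B3LYP-D3(BJ)/def2-SVP with the median added, as in eight of ten or more of these steps. For this step too the sum came within the allowance: 31.1 kcal/mol, 0.7 kcal/mol from its barrier at B3LYP-D3(BJ)/def2-TZVP; with nothing added the two barriers lie 0.5 kcal/mol apart; this step is one of the 68 steps counted.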